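Let us start with what is drawn on the board. The dipole is `[O-:4][N+:1]#[C:2]C(F)(F)F`: an oxygen O4 with a formal negative charge, a nitrogen N1 with a formal positive charge, and a carbon C2 that carries a trifluoromethyl group. The alkene is `[CH2:9]=[C:8](F)C(=O)OC`: C8 bears a fluorine and a methyl ester group, and C9 is a plain methylene end. In the product `COC(=O)[C@@:8]1(F)[CH2:9][C:2](C(F)(F)F)=[N:1][O:4]1` a ring has closed. C2-C9 forms and O4-C8 forms in the same step, N1-C2 drops to a double bond, and C9-C8 drops to a single bond. At the saddle point the reacting atoms make a ring of five atoms, with the ester carbonyl group s-cis to the reacting C9-C8 double bond.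

How high is the climb, judged from the drawing alone? The forecaster reasoned that the trifluoromethyl group leaves the dipole poor in electrons and that the ester and the fluorine do the same to the alkene. It reasoned that such a pair would lack a push from one partner to the other, so the barrier should not be as low as with a richer alkene. The forecaster thought that dipoles of this kind cost little to distort, so the barrier should still stay moderate. For the reaction energy, it reasoned that two pi bonds would be traded for two sigma bonds in a relaxed ring, which should release a good deal of energy. The forecaster judged that moving the fluorine onto a saturated carbon would help as well.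

Now we need a convention: unless something else is named, an energy here is an electronic energy at ωB97M-V/def2-TZVP on geometries from B3LYP-D3(BJ)/def2-SVP in the gas phase, and a barrier is counted from the separated molecules. For our saddle point we then write down a barrier in electronic energy above the separated molecules at ωB97M-V/def2-TZVP//B3LYP-D3(BJ)/def2-SVP in the gas phase that comes to 10.3 kcal/mol. The blind forecast of 11.0 kcal/mol for the barrier in electronic energy above the separated molecules at ωB97M-V/def2-TZVP//B3LYP-D3(BJ)/def2-SVP in the gas phase came out 0.7 kcal/mol too high, which counts as a hit. On the other side of the hill sits a -60.1 kcal/mol reaction energy in electronic energy between the separate, relaxed molecules of the two sides at ωB97M-V/def2-TZVP//B3LYP-D3(BJ)/def2-SVP in the gas phase. As to that number, the blind forecast of -52.0 kcal/mol for the reaction energy in electronic energy between the separate, relaxed molecules of the two sides at ωB97M-V/def2-TZVP//B3LYP-D3(BJ)/def2-SVP in the gas phase came out 8.1 kcal/mol too high.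

Next we ask where the count begins. The two partners form a complex on their way in, and from that starting point we get a barrier in electronic energy above the complex of the two partners at ωB97M-V/def2-TZVP//B3LYP-D3(BJ)/def2-SVP in the gas phase that comes to 15.5 kcal/mol.

What do other levels make of the same saddle point? Set side by side, keeping the structures of the saddle point and of the minima on both sides as B3LYP-D3(BJ)/def2-SVP gave them, the barrier in electronic energy above the separated molecules in the gas phase is 4.9 kcal/mol at B3LYP-D3(BJ)/def2-SVP, 10.2 kcal/mol at M06-2X/6-311+G(d,p), 5.4 kcal/mol at PBE0-D3(BJ)/def2-SVP, 11.8 kcal/mol at ωB97X-D/def2-TZVP and 10.3 kcal/mol at ωB97M-V/def2-TZVP. Against the geometry's own level, going from B3LYP-D3(BJ)/def2-SVP to PBE0-D3(BJ)/def2-SVP//B3LYP-D3(BJ)/def2-SVP, in electronic energy in the gas phase, moves the barrier, counted from the separated molecules, by 0.5 kcal/mol, which counts as about the same. Then, going from B3LYP-D3(BJ)/def2-SVP to M06-2X/6-311+G(d,p)//B3LYP-D3(BJ)/def2-SVP, in electronic energy in the gas phase, raises the barrier, counted from the separated molecules, by 5.3 kcal/mol. And finally, going from B3LYP-D3(BJ)/def2-SVP to ωB97X-D/def2-TZVP//B3LYP-D3(BJ)/def2-SVP, in electronic energy in the gas phase, raises the barrier, counted from the separated molecules, by 6.9 kcal/mol.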